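What does the transition state look like when the pyrrolidine meets this substrate, and how large is the barrier?

Let us read the drawing patiently: `O(CC=C(C)C)c1cc(Nc2n[c:4]([Cl:1])cc(n2)N)ccc1Cl.C1[NH:2]CCC1>>Clc1ccc(Nc2n[c:4](cc(N)n2)[NH+:2]2CCCC2)cc1OCC=C(C)C.[Cl-:1]`. On the substrate, C4 is a ring carbon that bears Cl1 and sits next to a ring nitrogen. The same ring also carries an amino group and an arylamino group. The pyrrolidine brings N2, a ring nitrogen with one hydrogen on it. On the right, N2 is bonded to C4 and keeps its hydrogen, and it bears a positive charge beside a separate chloride. Thus C4-N2 forms and C4-Cl1 breaks. As drawn, the step is an attack of a neutral amine on a heteroaryl carbon that carries chlorine.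

What would one expect from these structures alone? The forecaster reasoned that the amino and arylamino groups would donate electron density into the ring and make C4 a poorer electrophile. It reasoned that two neutral molecules would have to develop a separation of charge with nothing around them to stabilise it. The forecaster judged that bringing the two molecules together would cost further free energy, and it expected all of this to weigh on the barrier. The forecaster reasoned that N2 would have to bind strongly to C4 before chloride could be pushed out. It expected C4-N2 to stand above a finished single bond at the saddle point, with C4-Cl1 stretched.

Now take the bonds in the calculation. The substrate has a C4-Cl1 separation of 1.74 Å at the start of the path, and the product has C4-N2 measuring 1.45 Å at the path's end. Between those two pictures stands the saddle point, which has C4-N2 at 1.74 Å and C4-Cl1 at 1.88 Å at the saddle. The forecast of 1.70 Å for C4-N2 turned out 0.04 Å too short. The bond to chlorine comes next: the forecast of 2.30 Å for C4-Cl1 proved 0.42 Å too long.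

One more measure of the two bonds helps here. GFN2-xTB gave the Wiberg bond orders and the charges. The optimised structure has a C4-N2 bond order of 0.55 at the saddle and a C4-Cl1 bond order of 0.79.

That leaves the height of the climb. The energies and geometries were computed with a neural network potential named OrbMol v2. The measure is gas-phase free energy (1 atm, 298 K, low modes after Grimme), from the separated molecules, save where noted. The computation yields a 29.6 kcal/mol barrier. The blind forecast of 40.0 kcal/mol for the barrier turned out 10.4 kcal/mol too high. The path started from a single initial conformer. The potential aims to copy ωB97M-V with def2-TZVPD. The energy of the saddle point was lowered by three tenths of a kcal/mol, a shift fitted to DFT on related steps.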